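`C[Si](C)(C)O[C@@H:5]1[CH:1]=[CH:8][C:3]1=O>>C[Si](C)(C)O/[CH:5]=[CH:1]\[CH:8]=[C:3]=O`

`O=[C:3]1[CH:8]=[CH:1][C@H:5]1Cc1ccccc1>>O=[C:3]=[CH:8]/[CH:1]=[CH:5]\Cc1ccccc1`

As drawn, from left to right, either reaction is an electrocyclic ring opening of a cyclobutenone to a vinylketene.

The single change between the two structures is the group on C5: the trimethylsiloxy member has a trimethylsiloxy group there, and the benzyl member has a benzyl group. In the trimethylsiloxy member, an oxygen atom joins C5 to a silicon atom that carries three methyl groups; in the benzyl member, a methylene carbon joins C5 to a phenyl ring. Each reactant is a cyclobutenone: a four-membered ring of carbon atoms with a ketone group and one ring double bond. In both members the ring runs from C5 through C1, C8 and C3 back to C5, with the ketone oxygen on C3, the double bond between C1 and C8, and one hydrogen on C5 beside the group. The one bond that breaks is C3-C5, and none forms. In the same step, C1-C5 rises to a double bond, C3-C8 rises to a double bond, and C8-C1 drops to a single bond. The changed group therefore sits directly on an atom that loses a bond. Each product is an open-chain vinylketene: a chain of four carbon atoms with the ketene unit at C3 and the group still on C5, drawn cis to C8 across C1-C5.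

A gap is called only where it is larger than 1.0 kcal/mol; each structure is optimised at B3LYP-D3(BJ)/def2-SVP, and the harmonic frequencies are computed on it at the same level; both members' barriers are counted from the reactant at its lowest located minimum; every barrier below is computed at B3LYP-D3(BJ)/def2-SVP in the gas phase; zero-point-corrected means that the zero-point energy of the harmonic vibrations is added to the electronic energy.

The trimethylsiloxy member's barrier stands at 34.1 kcal/mol and the benzyl member's at 29.2 kcal/mol in electronic energy: the benzyl member has the lower barrier, by 4.9 kcal/mol.

In the zero-point-corrected energy one finds a barrier of 32.1 kcal/mol for the trimethylsiloxy member and of 27.5 kcal/mol for the benzyl member, a gap of 4.6 kcal/mol with the benzyl member as the lower.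

Between electronic energy and the zero-point-corrected energy the two barriers move by -2.0 kcal/mol (the trimethylsiloxy member) and -1.7 kcal/mol (the benzyl member); with its sign, as the benzyl member's barrier less the trimethylsiloxy member's, the gap reads -4.9 kcal/mol and then -4.6 kcal/mol: a move of 0.3 kcal/mol.

Over 350 counted pairs, made of 307 reactions of this class, the sizes of the moves have these medians: 1.7 kcal/mol for a barrier, 0.1 kcal/mol for a gap; for eight of ten gaps the move is 0.2 kcal/mol or less; where the gap is called in electronic energy, in 237 pairs, the order holds in the zero-point-corrected energy in 230, turns in none and is too close to call in 7; this pair is one of those counted.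

For a further pair of this class, take the gap in electronic energy as the estimate of the gap in the zero-point-corrected energy, usually to within 0.2 kcal/mol; a single barrier is another matter: its median move, 1.7 kcal/mol, is at least twice the gap's, 0.1 kcal/mol; the 0.2 kcal/mol comes from the spread of the gaps' moves and says nothing of the error of the harmonic treatment.

This pair's gap moves by 0.3 kcal/mol, beyond the allowance of 0.2 kcal/mol; the order of the two holds, with the benzyl member the lower in electronic energy as in the zero-point-corrected energy.

How often such an estimate holds was counted on some computed cases of the class; for further cases it may hold less often.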